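`C[OH:7].[H]/N=C\[N:2]=[CH2:8]`

Two bonds have to be made here, C8-H7 and N2-O7, and one has to be broken, O7-H7. I write the reaction down as `C[OH:7].[H]/N=C\[N:2]=[CH2:8]>>[H]/N=C\[N:2]([O:7]C)[CH3:8]`. The reactants are methanol, `C[OH:7]`, and an imine chain, `[H]/N=C\[N:2]=[CH2:8]`. The product is one molecule, `[H]/N=C\[N:2]([O:7]C)[CH3:8]`.

I read the groups next. O7 carries a methyl group and H7. N2 is doubly bonded to the terminal methylene C8 and singly bonded to a carbon that holds a second imine nitrogen. In the product, N2 bears O7, and C8 has become a methyl group with the former H7 on it. C8-N2 drops to a single bond. So the hydroxyl group adds across the double bond, oxygen to nitrogen, hydrogen to carbon.

I count the reacting atoms: C8, N2, O7, H7. They close a ring of four atoms at the saddle point.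

Now my questions. How long are the three bonds at the saddle point? Has one new bond come further than the other? How much is left of the bond between O7 and H7?

Lengths come before anything else. The calculation gives C8-H7 at 1.29 Å and N2-O7 at 2.00 Å and O7-H7 at 1.40 Å at the transition state.

To judge progress I need bond orders, and I fix their meaning: bond orders are Wiberg bond orders in the IAO basis and charges are IAO charges, at B3LYP-D3(BJ)/def2-SVP on the data set's geometries. For the two new bonds the calculation gives a bond order of 0.52 for C8-H7 at the transition state and a bond order of 0.52 for N2-O7. On the comparison between them: at the transition state, C8-H7 and N2-O7 are about equally far along. For the breaking bond it gives a bond order of 0.34 for O7-H7 at the transition state. In shares of change, O7-H7 stands at 62% of its change in bond order. The former double bond shows a bond order of 1.29 for C8-N2.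

Which side does the saddle point look like? By the calculation, the transition state is central, and the three forming and breaking bonds have made 57% of their change in bond order on average at the transition state.

Where does the charge sit in the four-atom ring? The calculation puts 0.26 e on H7 and -0.45 e on O7. On the other partner it puts -0.08 e on N2 and -0.32 e on C8.

Only now do I ask about energy. I commit to one convention: the level is B3LYP-D3/TZVP in the gas phase and the energies are given in electronic energy, unless something else is named; a barrier is counted from the separate reactants, each as the data set optimised it on its own. The energies are the RGD1 data set's own, at B3LYP-D3/TZVP; the set assigned the saddle point to this reaction with a trained classifier and reports no path followed from it at a DFT level; bond orders and charges are ours, at B3LYP-D3(BJ)/def2-SVP on the data set's geometries.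

How high is the climb? The calculation gives a barrier of 70.5 kcal/mol in electronic energy at B3LYP-D3/TZVP in the gas phase (above the separate reactants, each as the data set optimised it on its own).

How do the two sides compare? It gives a reaction energy of 11.2 kcal/mol in electronic energy at B3LYP-D3/TZVP in the gas phase (between the molecules of the two sides, each as the data set optimised it on its own).

What about the way back? For that direction the calculation gives a 59.3 kcal/mol reverse barrier in electronic energy at B3LYP-D3/TZVP in the gas phase (above the product as the data set optimised it on its own).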